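We start at the reactant end of the path, with the two partners as drawn on the board. On the left stands `COC(=O)[N-:9][N+:7](C)=[CH2:2]`. N9 carries the formal negative charge and the methoxycarbonyl group, N7 carries the formal positive charge and a methyl group, and N7 is doubly bonded to the methylene carbon C2. On the right stands `C[Se][CH:3]=[CH2:1]`, where a methylseleno group sits on C3 and C3 is doubly bonded to the terminal methylene carbon C1.

Now let us look across at the other end of the board. The product, `COC(=O)[N:9]1[C@@H:3]([Se]C)[CH2:1][CH2:2][N:7]1C`, carries a five-membered ring. Going round it we read N9, N7, C2, C1, C3 and back to N9, and the methylseleno group stays on C3. The chain C2, N7, N9 of one partner supplies its two ends, and C1 and C3 of the other partner are the atoms that meet them. Two new bonds are needed: C2-C1 forms and N9-C3 forms. C2-N7 drops to a single bond, and C1-C3 drops to a single bond.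

That leaves us three questions for the board. Where along the path does the transition state lie? In how many stages does the path run? And do the two new bonds change together or one after the other?

We walk the exo path, and we fix our terms at the outset. What follows is electronic energy at B3LYP-D3(BJ)/def2-SVP in the gas phase wherever nothing else is named, with each barrier counted from the complex of the two partners. The bond orders are of Wiberg's kind, in the IAO basis.

We take up the two atom pairs that are to become bonds, C2 with C1 and N9 with C3, and we look at their distances and bond orders. At 26% of the stretch of the path in which the bonds change the electronic energy at B3LYP-D3(BJ)/def2-SVP in the gas phase is 8.9 kcal/mol above the complex of the two partners, with C2-C1 at 2.42 Å (bond order 0.20), N9-C3 at 2.47 Å (0.13).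

Further along comes the top of the climb. How high is that summit? The calculation finds a 10.2 kcal/mol barrier in electronic energy above the complex of the two partners at B3LYP-D3(BJ)/def2-SVP in the gas phase. Right beside it we set a 14.0 kcal/mol barrier in electronic energy above the complex of the two partners at ωB97M-V/def2-TZVP//B3LYP-D3(BJ)/def2-SVP in the gas phase.

Now for the place of that summit on the path: the transition state lies at 39% of the stretch of the path in which the bonds change. Judged by how far the bond changes have come, the transition state is early. And for the shape of the whole walk, the path runs in one stage.

That brings us to the sequence of the two new bonds. Along the path C2-C1 changes before N9-C3. In the computed path, C2-C1 reaches half of its change at 46% of the stretch of the path in which the bonds change. For the partner bond, N9-C3 reaches half of its change at 65% of that stretch.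

We walk on toward the product end and look once more at the same two atom pairs. At 75% of the stretch of the path in which the bonds change the electronic energy at B3LYP-D3(BJ)/def2-SVP in the gas phase is 7.7 kcal/mol below the complex of the two partners, with C2-C1 at 1.60 Å (bond order 0.92), N9-C3 at 2.01 Å (0.61).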